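I start with the drawings. `CCOC(=O)[C:3]1=[N:2][C@@H:5](C)[CH2:7]1` and `C[C@@H:5]1[CH2:7][C:3](CC#N)=[N:2]1` are both four-membered rings. I walk round the ring: N2 is double-bonded to C3, C3 is joined to C7, C7 to C5, and C5 back to N2. C5 carries a methyl group. C3 carries the group I am varying: ethoxycarbonyl in one member, cyanomethyl in the other. That is the whole change.

Now the step itself, with the ethoxycarbonyl member as my example: `CCOC(=O)[C:3]1=[N:2][C@@H:5](C)[CH2:7]1>>CCOC(=O)[C:3](/[N:2]=[CH:5]/C)=[CH2:7]`. The ring opens, and the cyanomethyl member uses the same labels. C7-C5 breaks. C7-C3 rises to a double bond. N2-C5 rises to a double bond. C3-N2 drops to a single bond. I place the change now: the varied group stands directly on C3, a reacting atom whose two ring bonds both change order. The breaking bond lies one atom away, at C7, the neighbour of C3.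

My questions are settled. Does the swap move the barrier, and which way? Does the breaking bond respond? Does the charge on C7 respond? Where does each step end?

I fix the energy convention. The level is ωB97M-V/def2-TZVP//B3LYP-D3(BJ)/def2-SVP in the gas phase and the energies are given in electronic energy, unless something else is named; a barrier is counted from the reactant at its lowest located minimum. Now the swap itself. Going from the cyanomethyl member to the ethoxycarbonyl member lowers the barrier in electronic energy above the reactant at its lowest located minimum at ωB97M-V/def2-TZVP//B3LYP-D3(BJ)/def2-SVP in the gas phase by 1.3 kcal/mol, from 34.9 kcal/mol to 33.6 kcal/mol.

Next I look inside each saddle point, and I fix my terms for that: bond orders are Wiberg bond orders in the IAO basis and charges are IAO charges, at B3LYP-D3(BJ)/def2-SVP. Where does each saddle point sit along its path? The transition state is central in both members.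

I take the breaking bond C7-C5 now, along with C5 at its end. The two members are about the same in the share of its change in bond order that C7-C5 has made and the charge on C5, all at the transition state.

I move to C7, the atom beside the varied group. The charge on C7 at the transition state of the cyanomethyl member, -0.36 e, is more negative than that at the transition state of the ethoxycarbonyl member, -0.33 e.

Then the end of the step. Both products are open chains with a methylene end at C7. The reaction energy in electronic energy between the separate, relaxed molecules of the two sides at ωB97M-V/def2-TZVP//B3LYP-D3(BJ)/def2-SVP in the gas phase for the ethoxycarbonyl member, -4.9 kcal/mol, is lower than that for the cyanomethyl member, -3.7 kcal/mol.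

One check remains: how far does the barrier comparison hang on the method? I look at the geometry's own level. The barrier in electronic energy above the reactant at its lowest located minimum at B3LYP-D3(BJ)/def2-SVP in the gas phase for the ethoxycarbonyl member, 30.8 kcal/mol, is lower than that for the cyanomethyl member, 32.1 kcal/mol.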